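Here is the step as drawn: `C[Se@@:9](=[O:8])[CH2:6]/[CH:4]=[CH:5]/c1ccc(Cl)cc1>>C[Se:9][O:8][C@@H:5](c1ccc(Cl)cc1)[CH:4]=[CH2:6]`. I read the groups on the reacting atoms. Se9 carries a methyl group and O8, and it is bonded to the methylene carbon C6. C6 is joined to C4, C4 is double-bonded to C5, and C5 carries the chlorophenyl ring. In the product, O8 is bonded to C5 and to Se9, and C6 is a methylene end.

As drawn, from left to right, this step is a [2,3]-sigmatropic rearrangement of an allylic sulfoxide or selenoxide (the Mislow-Evans type).

Which bonds must change? C5-O8 forms. C6-Se9 breaks. C4-C6 rises to a double bond. C5-C4 drops to a single bond. Se9-O8 drops to a single bond. I have the changes, so I move to the saddle point. There the reacting atoms form a ring of five atoms.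

The saddle point and the minima on both sides were optimised at B3LYP-D3(BJ)/def2-SVP. Every other level is a single point on those geometries. Three questions stand open. How high is the barrier at the level of the geometry? What does each other level give for this saddle point? How far does each one stand from the level of the geometry?

Unless the sentence names something else, read every energy as electronic energy at B3LYP-D3(BJ)/def2-SVP in the gas phase and every barrier as measured from the reactant at its lowest located minimum.

I start with the level of the geometry, and the calculation finds an 8.2 kcal/mol barrier in electronic energy above the reactant at its lowest located minimum at B3LYP-D3(BJ)/def2-SVP in the gas phase. I commit to that as my reference and go through the others one by one. Next comes a 9.4 kcal/mol barrier in electronic energy above the reactant at its lowest located minimum at B3LYP/def2-SVP//B3LYP-D3(BJ)/def2-SVP in the gas phase. I write down a 10.6 kcal/mol barrier in electronic energy above the reactant at its lowest located minimum at B3LYP-D3(BJ)/def2-TZVP//B3LYP-D3(BJ)/def2-SVP in the gas phase. Then I take a 13.8 kcal/mol barrier in electronic energy above the reactant at its lowest located minimum at M06-2X/6-31G(d)//B3LYP-D3(BJ)/def2-SVP in the gas phase. After that stands a 16.7 kcal/mol barrier in electronic energy above the reactant at its lowest located minimum at M06-2X/def2-TZVP//B3LYP-D3(BJ)/def2-SVP in the gas phase. I close the barriers with an 11.6 kcal/mol barrier in electronic energy above the reactant at its lowest located minimum at PBE0-D3(BJ)/def2-SVP//B3LYP-D3(BJ)/def2-SVP in the gas phase.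

Now the product side, in the same order of levels. The step starts this list with a reaction energy that comes to -13.7 kcal/mol in electronic energy between the reactant and the product, each at its lowest located minimum at B3LYP-D3(BJ)/def2-SVP in the gas phase. Next comes a reaction energy that comes to -14.1 kcal/mol in electronic energy between the reactant and the product, each at its lowest located minimum at B3LYP/def2-SVP//B3LYP-D3(BJ)/def2-SVP in the gas phase. I write down a reaction energy that comes to -6.9 kcal/mol in electronic energy between the reactant and the product, each at its lowest located minimum at B3LYP-D3(BJ)/def2-TZVP//B3LYP-D3(BJ)/def2-SVP in the gas phase. Then I take a reaction energy that comes to -20.0 kcal/mol in electronic energy between the reactant and the product, each at its lowest located minimum at M06-2X/6-31G(d)//B3LYP-D3(BJ)/def2-SVP in the gas phase. After that stands a reaction energy that comes to -12.4 kcal/mol in electronic energy between the reactant and the product, each at its lowest located minimum at M06-2X/def2-TZVP//B3LYP-D3(BJ)/def2-SVP in the gas phase. I close the reaction energies with a reaction energy that comes to -13.1 kcal/mol in electronic energy between the reactant and the product, each at its lowest located minimum at PBE0-D3(BJ)/def2-SVP//B3LYP-D3(BJ)/def2-SVP in the gas phase.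

That leaves my third question, the shifts, and I take them one at a time. I begin with the dispersion term, which has an entry of its own: at B3LYP-D3(BJ)/def2-SVP, in electronic energy, the D3(BJ) dispersion term lowers the barrier, counted from the reactant at its lowest located minimum, by 1.2 kcal/mol. Now the levels against the one of the geometry. For this saddle point, in electronic energy in the gas phase, the change from B3LYP-D3(BJ)/def2-SVP to B3LYP-D3(BJ)/def2-TZVP//B3LYP-D3(BJ)/def2-SVP raises the barrier, counted from the reactant at its lowest located minimum, by 2.4 kcal/mol. Next, in electronic energy in the gas phase, the change from B3LYP-D3(BJ)/def2-SVP to M06-2X/6-31G(d)//B3LYP-D3(BJ)/def2-SVP raises the barrier, counted from the reactant at its lowest located minimum, by 5.6 kcal/mol. Then, in electronic energy in the gas phase, the change from B3LYP-D3(BJ)/def2-SVP to M06-2X/def2-TZVP//B3LYP-D3(BJ)/def2-SVP raises the barrier, counted from the reactant at its lowest located minimum, by 8.5 kcal/mol. One remains, and for it, in electronic energy in the gas phase, the change from B3LYP-D3(BJ)/def2-SVP to PBE0-D3(BJ)/def2-SVP//B3LYP-D3(BJ)/def2-SVP raises the barrier, counted from the reactant at its lowest located minimum, by 3.4 kcal/mol.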